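The first partner, `C[Si](C)(C)[CH:1]=[N+:7]=[N-:2]`, carries a trimethylsilyl group and one hydrogen on C1. C1 is drawn with a double bond to the central nitrogen N7, which bears the positive formal charge, and N7 is drawn with a double bond to the terminal nitrogen N2, which bears the negative one. The second partner, `C1[CH:5]=[CH:9]1`, is a ring of three carbon atoms. Its double bond joins C5 and C9, and a methylene group bridges these two atoms. In the product `C[Si](C)(C)[C@@H:1]1[N:7]=[N:2][C@@H:9]2C[C@H:5]12` two bonds are new. C1-C5 forms between the silyl-bearing carbon and one end of the alkene, and N2-C9 forms between the terminal nitrogen and the other end. C1-N7 drops to a single bond and C5-C9 drops to a single bond, while N7 and N2 are still drawn with a double bond between them. The outcome is a new ring of five atoms that shares the C5-C9 edge with the carbon ring, which stays intact. The methylene bridge and the three methyl groups on silicon take no part in the bond changes. The reacting atoms C1, N7, N2, C9 and C5 form a ring of five atoms at the saddle point.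

Several things remain open once the structures are read. How do the bond changes spread over the path? Where on that path does the transition state lie? How long are the two forming bonds there, and how high is the climb?

Two conventions are needed for the walk from the reactant end to the product end: bond orders are Wiberg bond orders in the IAO basis, and barriers are counted from the complex of the two partners; unless something else is named they are given in electronic energy, in the gas phase, at B3LYP-D3(BJ)/def2-SVP. On the spread of the changes, along the path the bonds change in one stage. The place to start looking is the two gaps between the partners, from C1 to C5 and from N2 to C9: at 2% of the stretch of the path in which the bonds change the electronic energy at B3LYP-D3(BJ)/def2-SVP in the gas phase is 6.0 kcal/mol above the complex of the two partners, with C1-C5 at 2.62 Å (bond order 0.08), N2-C9 at 2.64 Å (0.06). Each new bond then has its own midpoint, for C1-C5 reaches half of its change at 43% of the stretch of the path in which the bonds change, and N2-C9 reaches half of its change at 51% of that stretch. The next thing to look for is the top of the energy profile. On its position, judged by how far the bond changes have come, the transition state is early. The same two gaps are read again at that top: at 31% of the stretch of the path in which the bonds change the electronic energy at B3LYP-D3(BJ)/def2-SVP in the gas phase is 12.6 kcal/mol above the complex of the two partners, with C1-C5 at 2.26 Å (bond order 0.32), N2-C9 at 2.36 Å (0.25). The height of the climb is what remains. The path's own value is a 12.6 kcal/mol barrier in electronic energy above the complex of the two partners at B3LYP-D3(BJ)/def2-SVP in the gas phase. A single-point energy on the same geometries yields a 15.3 kcal/mol barrier in electronic energy above the complex of the two partners at ωB97M-V/def2-TZVP//B3LYP-D3(BJ)/def2-SVP in the gas phase.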